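`COC(=O)[CH:5]=[N+:6]=[N-:2].C[C:8]#[C:7]Br>>COC(=O)[C@@H:5]1[N:6]=[N:2][C:7](Br)=[C:8]1C`

`C[Si](C)(C)[CH:5]=[N+:6]=[N-:2].C[C:8]#[C:7]Br>>C[Si](C)(C)[C@H:5]1[N:6]=[N:2][C:7](Br)=[C:8]1C`

The two reactions drawn here belong to one class: read from left to right, each is a 1,3-dipolar cycloaddition of a diazo compound to an alkyne.

Both reactions use the same alkyne, a three-carbon chain with a methyl group on C8 and a bromine on C7, and both use a diazo compound whose chain runs C5, N6, N2, with a positive formal charge on N6 and a negative one on N2. C5 carries one hydrogen and one further group. That group is the only difference. In the methoxycarbonyl member it is a methyl ester, joined to C5 through its carbonyl carbon; in the trimethylsilyl member it is a silicon bearing three methyl groups, joined to C5 through the silicon. Either way it sits directly on C5, an atom that gains a bond. Two new bonds form: C5-C8 and N2-C7. As drawn, no bond breaks. C5-N6 drops to a single bond, and C8-C7 drops from a triple bond to a double bond. Each product is a five-membered ring of C5, N6, N2, C7 and C8, with a double bond between N6 and N2 and another between C7 and C8. Bromine stays on C7, the methyl group stays on C8, and C5 is now a ring carbon holding its hydrogen and the varied group.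

No structure is optimised anew for either level: the geometries are those of B3LYP-D3(BJ)/def2-SVP; either member's barrier starts from the separated molecules; two barriers that lie 1.0 kcal/mol or less apart count as too close to call; every barrier below is an electronic energy in the gas phase.

For the methoxycarbonyl member the barrier at B3LYP-D3(BJ)/def2-SVP is 16.6 kcal/mol, for the trimethylsilyl member it is 15.7 kcal/mol; with 0.9 kcal/mol between the two, the barriers are too close to call.

The barriers at B3LYP-D3(BJ)/def2-TZVP are 19.2 kcal/mol for the methoxycarbonyl member and 17.9 kcal/mol for the trimethylsilyl member; the gap is 1.3 kcal/mol, and the lower barrier is the trimethylsilyl member's.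

With the change of level the methoxycarbonyl member's barrier moves by +2.6 kcal/mol and the trimethylsilyl member's by +2.2 kcal/mol; the gap between the two, counted as the trimethylsilyl member's barrier less the methoxycarbonyl member's, changes from -0.9 kcal/mol to -1.3 kcal/mol, by 0.4 kcal/mol.

For the 327 pairs counted in this class, which 313 reactions make up, barriers move by 2.4 kcal/mol in the median, gaps by 0.4 kcal/mol, each taken without its sign; in eight of ten pairs the gap moves by 1.0 kcal/mol at most; the order that is called at B3LYP-D3(BJ)/def2-SVP, in 226 pairs, stands at B3LYP-D3(BJ)/def2-TZVP in 201, is turned round in 1 and is too close to call in 24; the count takes in this pair too.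

With a further pair of the class in view, the gap at B3LYP-D3(BJ)/def2-SVP carries over to B3LYP-D3(BJ)/def2-TZVP as it is, within 1.0 kcal/mol in eight cases of ten; the barriers themselves move at least twice as far: 2.4 kcal/mol in the median against 0.4 kcal/mol; none of these numbers says how accurate either level is.

The gap of this pair moves by 0.4 kcal/mol, which lies within the 1.0 kcal/mol that covers eight cases of ten; too close to call at B3LYP-D3(BJ)/def2-SVP, the pair's order is called at B3LYP-D3(BJ)/def2-TZVP: the trimethylsilyl member has the lower barrier.

How often such an estimate holds was counted on some computed cases of the class; for further cases it may hold less often.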